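`[CH:2]#[N+:1][NH-:7].CC/[CH:4]=[CH:3]/C`

Two bonds have to be made here: C2-C3 forms and N7-C4 forms. Nothing has to be cut outright. The three-atom partner is `[CH:2]#[N+:1][NH-:7]`, a chain with carbon C2 at one end, the positively charged N1 in the middle and the negatively charged N7, which carries a hydrogen, at the other end. The alkene is `CC/[CH:4]=[CH:3]/C`, with a methyl group on C3 and an ethyl group on C4, trans to each other across the double bond. The product is `CC[C@H:4]1[NH:7][N:1]=[CH:2][C@@H:3]1C`, a five-membered ring in which methyl and ethyl sit on neighbouring ring carbons.

Reading the drawings bond by bond tells the rest. C3-C4 drops to a single bond. C2-N1, drawn triple in the starting chain, is drawn double in the ring. N1-N7 is drawn single on both sides of the arrow. At the saddle point the reacting atoms C2, N1, N7, C4 and C3 close a ring of five atoms.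

That leaves the questions a chemist wants answered when planning such a cycloaddition. How high is the climb? Where on the path does the top lie? And how do the two new bonds stand at each place we look?

Some conventions are needed to read the values. On energies, what follows is electronic energy at B3LYP-D3(BJ)/def2-SVP in the gas phase wherever nothing else is named, with each barrier counted from the complex of the two partners. On bonding, the charges are IAO charges and the bond orders are of Wiberg's kind, in the IAO basis.

Start on the way up and look at the two gaps, carbon to carbon and nitrogen to carbon. In the computed path, 24% into the stretch of the path in which the bonds change, the electronic energy at B3LYP-D3(BJ)/def2-SVP in the gas phase stands at 11.3 kcal/mol above the complex of the two partners; C2-C3 is 2.36 Å long (bond order 0.20), N7-C4 is 2.52 Å long (0.15).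

Next comes the top itself. On its position, the transition state comes at 30% of the stretch of the path in which the bonds change, and judged by how far the bond changes have come, the transition state is early. The calculation finds a barrier of 11.7 kcal/mol in electronic energy above the complex of the two partners at B3LYP-D3(BJ)/def2-SVP in the gas phase. Re-evaluating the energy on the same geometries yields a barrier of 13.6 kcal/mol in electronic energy above the complex of the two partners at ωB97M-V/def2-TZVP//B3LYP-D3(BJ)/def2-SVP in the gas phase.

Do the two bonds close in separate episodes, with a resting place between them? As for the form of the profile, the path has a single stage. Each new bond also has its own midpoint marker: C2-C3 reaches half of its change at 45% of the stretch of the path in which the bonds change, and N7-C4 reaches half of its change at 54% of that stretch.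

What remains is the product end. The things to look at there are the same two contacts, now inside the closing ring, and the energy relative to the starting complex. Near the end of the computed path, 98% into the stretch of the path in which the bonds change, the electronic energy at B3LYP-D3(BJ)/def2-SVP in the gas phase stands at 43.0 kcal/mol below the complex of the two partners; C2-C3 is 1.54 Å long (bond order 0.98), N7-C4 is 1.70 Å long (0.88).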